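`[CH2:3]=[N+:5]=[N-:7].CCO[C:6]#[CH:9]`

An ethoxy group sits on C6 of the alkyne `[CH:9]#[C:6]OCC`, and a hydrogen sits on C9, the neighbouring carbon of the triple bond. This alkyne is the same in all four members. Its partner is a diazo compound, a chain of C3, N5 and N7 drawn with a positive charge on N5 and a negative charge on N7. Whatever stands on C3 stands directly on a reacting atom, just as the ethoxy group stands directly on C6.

What happens to these two molecules? For the member with hydrogen on C3 the reaction is drawn as `[CH2:3]=[N+:5]=[N-:7].CCO[C:6]#[CH:9]>>CCO[C:6]1=[CH:9][CH2:3][N:5]=[N:7]1`. Two bonds form, C3-C9 and N7-C6, and the chain closes onto the alkyne in a ring of five atoms. C3-N5 drops to a single bond, and C9-C6 drops to a double bond. The ethoxy group stays on C6, now bonded to N7, while C3 is joined to C9 and N5 in the ring.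

What differs from member to member? Only the group on C3. The other three diazo compounds are `C[CH:3]=[N+:5]=[N-:7]` with methyl, `COC(=O)[CH:3]=[N+:5]=[N-:7]` with methoxycarbonyl and `CC(=O)[CH:3]=[N+:5]=[N-:7]` with acetyl. As drawn, the members fall into two pairs. In the methoxycarbonyl and acetyl members a carbonyl carbon is bonded directly to C3; in the hydrogen and methyl members C3 carries no carbonyl group. Of the two carbonyl groups, one carries a methoxy group on that carbon and the other a methyl group. In each member the group stands on an atom of the new bond C3-C9, while N7 stands at the other end of the chain, with N5 between it and C3.

Which member should react most easily? From these structures the forecaster reasoned that the ethoxy group would push electron density into the triple bond. It reasoned that the diazo compound would then accept electrons, and that a lower empty orbital on it should bring the barrier down. A carbonyl group conjugated with C3 was thought to lower that orbital. The forecaster judged that a ketone would pull harder than an ester, since the ester oxygen would donate back into its carbonyl. It reasoned that a methyl group would donate weakly into C3 and would raise the orbital. The forecaster expected that the barriers would rise from the acetyl member through the methoxycarbonyl member and the hydrogen member to the methyl member.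

How high are the barriers? Unless something else is named, an energy here is an electronic energy at ωB97M-V/def2-TZVP on geometries from B3LYP-D3(BJ)/def2-SVP in the gas phase and a barrier is counted from the separated molecules. The blind forecast that the barriers would rise in the order the acetyl member, the methoxycarbonyl member, the hydrogen member and the methyl member does not hold: in rising order of the barrier in electronic energy above the separated molecules at ωB97M-V/def2-TZVP//B3LYP-D3(BJ)/def2-SVP in the gas phase: the methyl member, 15.3 kcal/mol; the acetyl member, 18.0 kcal/mol, and the hydrogen member, 18.2 kcal/mol, about the same; the methoxycarbonyl member, 20.3 kcal/mol. The four barriers span a range of 5.0 kcal/mol between the lowest and the highest value of the barrier in electronic energy above the separated molecules at ωB97M-V/def2-TZVP//B3LYP-D3(BJ)/def2-SVP in the gas phase in the series. A second set of barriers spans a range of 3.9 kcal/mol between the lowest and the highest value of the barrier in electronic energy above the separated molecules at B3LYP-D3(BJ)/def2-SVP in the gas phase in the series.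

Which quantity moves along with these barriers? Take the reaction energy of each member. In rising order of the reaction energy in electronic energy between the separate, relaxed molecules of the two sides at ωB97M-V/def2-TZVP//B3LYP-D3(BJ)/def2-SVP in the gas phase: the methyl member, -67.9 kcal/mol; the hydrogen member, -66.0 kcal/mol; the acetyl member, -59.4 kcal/mol; the methoxycarbonyl member, -57.1 kcal/mol. Does the reaction energy go along with the barrier here? Among the four members, in every pair that differs in both, the lower barrier in electronic energy above the separated molecules at ωB97M-V/def2-TZVP//B3LYP-D3(BJ)/def2-SVP in the gas phase goes with the lower reaction energy between the separate, relaxed molecules of the two sides.

The next question concerns the two new bonds at the transition state. How long are they? Start with the carbon-carbon bond. The optimised structures have C3-C9 measuring 2.24 Å at the transition state of the hydrogen member and C3-C9 measuring 2.25 Å at the transition state of the methyl member. The two members with a carbonyl group on C3 have C3-C9 measuring 2.21 Å at the transition state of the methoxycarbonyl member and C3-C9 measuring 2.27 Å at the transition state of the acetyl member. Next stands the bond between N7 and C6. In rising order of the length of N7-C6 at the transition state: the acetyl member, 2.25 Å; the methoxycarbonyl member, 2.38 Å; the hydrogen member, 2.51 Å, and the methyl member, 2.51 Å, about the same. Does the N7-C6 distance go along with the barrier? Among the four members, in three of the four pairs that differ in both, the lower barrier in electronic energy above the separated molecules at ωB97M-V/def2-TZVP//B3LYP-D3(BJ)/def2-SVP in the gas phase goes with the longer N7-C6 distance at the transition state, in the other one with the shorter; in one further pair the barrier differs though that distance does not.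

Bond orders are Wiberg bond orders in the IAO basis, at B3LYP-D3(BJ)/def2-SVP. How far have the two new bonds come at the transition state? C3-C9 stands at 29% of its change in bond order at the transition state of the hydrogen member, and C3-C9 stands at 28% of its change in bond order at the transition state of the methyl member. For the two members with a carbonyl group, C3-C9 stands at 30% of its change in bond order at the transition state of the methoxycarbonyl member, and C3-C9 stands at 28% of its change in bond order at the transition state of the acetyl member. Turning to the bond that closes the ring at N7, N7-C6 stands at 18% of its change in bond order at the transition state of the hydrogen member, and N7-C6 stands at 18% of its change in bond order at the transition state of the methyl member. N7-C6 stands at 22% of its change in bond order at the transition state of the methoxycarbonyl member, and N7-C6 stands at 24% of its change in bond order at the transition state of the acetyl member.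

Where on the path does that put the saddle point? The transition state is early in all four members.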